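Question: which bonds change in the step `CC[NH+:9]([O-:5])[CH2:3]C>>CC[NH:9][O:5][CH2:3]C`, and how does its barrier stand among the steps of its class? C3-O5 has to be made and C3-N9 has to be broken. The steps of one class all share one pattern of changing bonds between the same elements; in this step a carbon-oxygen bond forms and a carbon-nitrogen bond breaks; the members are steps that start from one molecule, taken from a public data set and computed anew. For the class it counts which bonds change and which of them share an atom, nothing else in the molecule; no member has more than 10 non-hydrogen atoms. The reactant is an open-chain amine oxide with six non-hydrogen atoms. N9 is its centre: it carries the formal positive charge and four substituents, namely one hydrogen, O5 and two ethyl groups. O5 is bound to N9 alone and carries the formal negative charge. C3 is the methylene carbon of one of these ethyl groups; besides N9 it bears two hydrogens and a methyl group. C3 and O5 are both neighbours of N9, which places the carbon and the oxygen that must join one atom apart in the drawing. The ethyl group holding C3 changes its place from N9 to O5, and the positive and negative charges of the drawing are gone in the product. In the product the new bond is C3-O5: O5 now bears C3 as well as N9, and N9 bears its hydrogen, O5 and the remaining ethyl group. The geometries come from B3LYP-D3(BJ)/def2-SVP; the barriers, electronic energies in the gas phase, count from the minimum at the reactant end of the path. Between B3LYP/def2-SVP and B3LYP-D3(BJ)/def2-SVP this step's barrier moves by +0.6 kcal/mol: from 61.8 kcal/mol to 62.4 kcal/mol. Its class, 145 steps computed alike, has a median of +0.8 kcal/mol for that change, with eight of ten from +0.2 kcal/mol to +1.2 kcal/mol: this step lies inside that span. What carries over to a next step computed alike is the barrier at B3LYP/def2-SVP plus the class's median, with an allowance of 0.6 kcal/mol, as an estimate of the barrier at B3LYP-D3(BJ)/def2-SVP: it held in eight of ten or more of these steps. Taken as it is, this step's barrier at B3LYP/def2-SVP misses the one at B3LYP-D3(BJ)/def2-SVP by 0.6 kcal/mol; once the median is added the distance is 0.2 kcal/mol (the sum: 62.6 kcal/mol): within the allowance. This step belongs to the 145 steps counted.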